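Start with the bonds to be broken and made in `CO[C:6]1=[C:8](Br)[C@@H:2]2CC[C@H:4]1[C:9]2=[O:3]>>CO[C:6]1=[CH:4]CC[CH:2]=[C:8]1Br.[C-:9]#[O+:3]`. C2-C9 and C4-C9 break, and these are the two links that hold C9, the carbonyl carbon, as a bridge across the six-membered ring. C2-C8 rises to a double bond, and C6-C4 rises to a double bond. C8-C6 drops to a single bond. C9-O3 rises to a triple bond, and that pair of atoms leaves as a molecule of its own. C6 carries the methoxy group and C8 the bromine atom, and both stay on the six-membered ring, which ends up with two double bonds.

The step drawn here, read from left to right, is a cheletropic loss of carbon monoxide from a cyclic ketone to a diene.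

The saddle point and the minima on both sides were optimised at B3LYP-D3(BJ)/def2-SVP in the gas phase, and every other level named here is a single point on those geometries. How high is the barrier to pushing out the carbon monoxide? How far does that number differ from one level to another? Energies are given in electronic energy at B3LYP-D3(BJ)/def2-SVP in the gas phase, unless something else is named, and a barrier is counted from the reactant at its lowest located minimum. The level of the optimisation gives a barrier of 34.9 kcal/mol in electronic energy above the reactant at its lowest located minimum at B3LYP-D3(BJ)/def2-SVP in the gas phase. The first single point keeps the basis set and gives a barrier of 35.0 kcal/mol in electronic energy above the reactant at its lowest located minimum at B3LYP/def2-SVP//B3LYP-D3(BJ)/def2-SVP in the gas phase. A change of basis set comes next, with a barrier of 33.0 kcal/mol in electronic energy above the reactant at its lowest located minimum at B3LYP-D3(BJ)/6-31G(d)//B3LYP-D3(BJ)/def2-SVP in the gas phase. A second change of basis set gives a barrier of 31.5 kcal/mol in electronic energy above the reactant at its lowest located minimum at B3LYP-D3(BJ)/def2-TZVP//B3LYP-D3(BJ)/def2-SVP in the gas phase. Another functional on that same basis set gives a barrier of 35.3 kcal/mol in electronic energy above the reactant at its lowest located minimum at M06-2X/def2-TZVP//B3LYP-D3(BJ)/def2-SVP in the gas phase. A third functional, back on the basis set of the optimisation, gives a barrier of 41.6 kcal/mol in electronic energy above the reactant at its lowest located minimum at PBE0-D3(BJ)/def2-SVP//B3LYP-D3(BJ)/def2-SVP in the gas phase.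

Now the balance of the step, with the ketone on one side and the diene and carbon monoxide on the other. The level of the optimisation comes to a 10.0 kcal/mol reaction energy in electronic energy between the separate, relaxed molecules of the two sides at B3LYP-D3(BJ)/def2-SVP in the gas phase. The first single point has a 5.3 kcal/mol reaction energy in electronic energy between the separate, relaxed molecules of the two sides at B3LYP/def2-SVP//B3LYP-D3(BJ)/def2-SVP in the gas phase. The first change of basis set has a 10.0 kcal/mol reaction energy in electronic energy between the separate, relaxed molecules of the two sides at B3LYP-D3(BJ)/6-31G(d)//B3LYP-D3(BJ)/def2-SVP in the gas phase, and the second has a 3.9 kcal/mol reaction energy in electronic energy between the separate, relaxed molecules of the two sides at B3LYP-D3(BJ)/def2-TZVP//B3LYP-D3(BJ)/def2-SVP in the gas phase. The next functional has a 3.7 kcal/mol reaction energy in electronic energy between the separate, relaxed molecules of the two sides at M06-2X/def2-TZVP//B3LYP-D3(BJ)/def2-SVP in the gas phase. The last level has a 20.6 kcal/mol reaction energy in electronic energy between the separate, relaxed molecules of the two sides at PBE0-D3(BJ)/def2-SVP//B3LYP-D3(BJ)/def2-SVP in the gas phase.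

Back to the barrier, with each single point set against the level of the geometry, in the same order. For the single point that keeps the basis set, going from B3LYP-D3(BJ)/def2-SVP to B3LYP/def2-SVP//B3LYP-D3(BJ)/def2-SVP, in electronic energy in the gas phase, moves the barrier, counted from the reactant at its lowest located minimum, by 0.1 kcal/mol, which counts as about the same. For the first change of basis set, going from B3LYP-D3(BJ)/def2-SVP to B3LYP-D3(BJ)/6-31G(d)//B3LYP-D3(BJ)/def2-SVP, in electronic energy in the gas phase, lowers the barrier, counted from the reactant at its lowest located minimum, by 1.9 kcal/mol. For the second, going from B3LYP-D3(BJ)/def2-SVP to B3LYP-D3(BJ)/def2-TZVP//B3LYP-D3(BJ)/def2-SVP, in electronic energy in the gas phase, lowers the barrier, counted from the reactant at its lowest located minimum, by 3.4 kcal/mol. With the next functional, going from B3LYP-D3(BJ)/def2-SVP to M06-2X/def2-TZVP//B3LYP-D3(BJ)/def2-SVP, in electronic energy in the gas phase, moves the barrier, counted from the reactant at its lowest located minimum, by 0.5 kcal/mol, which counts as about the same. And for the last level, going from B3LYP-D3(BJ)/def2-SVP to PBE0-D3(BJ)/def2-SVP//B3LYP-D3(BJ)/def2-SVP, in electronic energy in the gas phase, raises the barrier, counted from the reactant at its lowest located minimum, by 6.7 kcal/mol.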